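Notes to self on this rearrangement, `N#Cc1cccc(/[CH:3]=[CH:8]\[CH2:2][O:4][CH:5]=[CH2:6])c1>>N#Cc1cccc([C@@H:3]([CH2:6][CH:5]=[O:4])[CH:8]=[CH2:2])c1`. Reading the reactant `N#Cc1cccc(/[CH:3]=[CH:8]\[CH2:2][O:4][CH:5]=[CH2:6])c1` as drawn: C3 carries the aryl ring, a benzene ring with a cyano group placed meta to the side chain. C3 is doubly bonded to C8, C8 is joined to the methylene C2, and C2 hangs on the ether oxygen O4. On the other side of O4 sits a vinyl group, C5 doubly bonded to the terminal methylene C6. That makes a chain of six atoms, C3, C8, C2, O4, C5, C6, with a double bond at each end.

In the product `N#Cc1cccc([C@@H:3]([CH2:6][CH:5]=[O:4])[CH:8]=[CH2:2])c1` the chain is reconnected. C6-C3 forms, and O4-C2 breaks. C5-O4 rises to a double bond, giving the aldehyde. C2-C8 rises to a double bond, giving a terminal vinyl group. C6-C5 drops to a single bond, and C8-C3 drops to a single bond. C3 ends up as a stereocentre that bears the aryl ring, the vinyl group and the chain to the aldehyde.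

At the saddle point the reacting atoms form a ring of six atoms, and the shape found for it is a boat. The saddle point and the minima on both sides were optimised at B3LYP-D3(BJ)/def2-SVP; every other level below is a single point on those structures.

Questions to keep open. How high is the barrier at the geometry's own level? What does each of the other levels give for it? What does the step release overall?

Convention before any number: energies are given in electronic energy at B3LYP-D3(BJ)/def2-SVP in the gas phase, unless something else is named, and a barrier is counted from the reactant at its lowest located minimum.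

For the climb to the boat saddle point, the barrier in electronic energy above the reactant at its lowest located minimum in the gas phase, always with the saddle point and the minima on both sides as optimised at B3LYP-D3(BJ)/def2-SVP, comes to 34.3 kcal/mol at B3LYP-D3(BJ)/def2-SVP, 32.3 kcal/mol at B3LYP-D3(BJ)/def2-TZVP, 42.3 kcal/mol at M06-2X/def2-TZVP, 41.1 kcal/mol at ωB97M-V/def2-TZVP and 39.7 kcal/mol at ωB97X-D/6-311+G(d,p).

Now the two sides of the step. At the geometry's own level the calculation finds a reaction energy of -13.9 kcal/mol in electronic energy between the separate, relaxed molecules of the two sides at B3LYP-D3(BJ)/def2-SVP in the gas phase. With the same functional name and the other basis set I have a reaction energy of -13.4 kcal/mol in electronic energy between the separate, relaxed molecules of the two sides at B3LYP-D3(BJ)/def2-TZVP//B3LYP-D3(BJ)/def2-SVP in the gas phase. Next in the list is a reaction energy of -13.0 kcal/mol in electronic energy between the separate, relaxed molecules of the two sides at M06-2X/def2-TZVP//B3LYP-D3(BJ)/def2-SVP in the gas phase. Then comes a reaction energy of -15.7 kcal/mol in electronic energy between the separate, relaxed molecules of the two sides at ωB97M-V/def2-TZVP//B3LYP-D3(BJ)/def2-SVP in the gas phase. The remaining entry is a reaction energy of -16.9 kcal/mol in electronic energy between the separate, relaxed molecules of the two sides at ωB97X-D/6-311+G(d,p)//B3LYP-D3(BJ)/def2-SVP in the gas phase.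

Then the shifts of the barrier against the geometry's own level, same order. To start, going from B3LYP-D3(BJ)/def2-SVP to B3LYP-D3(BJ)/def2-TZVP//B3LYP-D3(BJ)/def2-SVP, in electronic energy in the gas phase, lowers the barrier, counted from the reactant at its lowest located minimum, by 2.0 kcal/mol. Next, going from B3LYP-D3(BJ)/def2-SVP to M06-2X/def2-TZVP//B3LYP-D3(BJ)/def2-SVP, in electronic energy in the gas phase, raises the barrier, counted from the reactant at its lowest located minimum, by 7.9 kcal/mol. Then, going from B3LYP-D3(BJ)/def2-SVP to ωB97M-V/def2-TZVP//B3LYP-D3(BJ)/def2-SVP, in electronic energy in the gas phase, raises the barrier, counted from the reactant at its lowest located minimum, by 6.8 kcal/mol. To close the list, going from B3LYP-D3(BJ)/def2-SVP to ωB97X-D/6-311+G(d,p)//B3LYP-D3(BJ)/def2-SVP, in electronic energy in the gas phase, raises the barrier, counted from the reactant at its lowest located minimum, by 5.4 kcal/mol.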